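Which bonds have to be made and broken in `C[NH:3]/[C:7](N)=[N:2]\[CH:9]=O>>C[NH:3][CH:9]=O.N[C:7]#[N:2]`? Read it with me, from left to right. N3-C9 forms, C9-N2 breaks and N3-C7 breaks. C7-N2 is drawn as a double bond on the left and as a triple bond on the right. What does that do to the molecule? One molecule becomes two. In one of them, N3 still carries its methyl group and now also carries the formyl carbon C9. In the other, C7 keeps its amino group and stays attached to N2.

At the saddle point of this step, the reacting atoms form a ring of four atoms. That saddle point and the minima on both sides were optimised at B3LYP-D3(BJ)/def2-SVP in the gas phase. Every other level you meet today is a single point on those same structures.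

So what is open? How high is the barrier at each level? How far apart do the levels put it? And what separates the two ends of the path? Before any number, take one convention with you: unless something else is named, an energy here is an electronic energy at B3LYP-D3(BJ)/def2-SVP in the gas phase, and a barrier is counted from the minimum at the reactant end of the path.

Begin with the level that keeps the same basis set. Set against B3LYP-D3(BJ)/def2-SVP, B3LYP/def2-SVP//B3LYP-D3(BJ)/def2-SVP moves the barrier, counted from the minimum at the reactant end of the path, by 0.9 kcal/mol, which counts as about the same, both in electronic energy in the gas phase. Now change functional and basis set in one move, and you arrive at the third level. Set against B3LYP-D3(BJ)/def2-SVP, M06-2X/def2-TZVP//B3LYP-D3(BJ)/def2-SVP lowers the barrier, counted from the minimum at the reactant end of the path, by 2.8 kcal/mol, both in electronic energy in the gas phase.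

You have the shifts, so what are the barriers themselves? Keeping the structures of the saddle point and of the minima on both sides as B3LYP-D3(BJ)/def2-SVP gave them, the barrier in electronic energy above the minimum at the reactant end of the path in the gas phase is 75.0 kcal/mol at B3LYP-D3(BJ)/def2-SVP, 75.8 kcal/mol at B3LYP/def2-SVP and 72.2 kcal/mol at M06-2X/def2-TZVP.

Now turn to the two ends of the path, taking the levels in the same order. The calculation arrives at a reaction energy in electronic energy between the minima at the two ends of the path at B3LYP-D3(BJ)/def2-SVP in the gas phase that comes to 14.8 kcal/mol. Next stands a reaction energy in electronic energy between the minima at the two ends of the path at B3LYP/def2-SVP//B3LYP-D3(BJ)/def2-SVP in the gas phase that comes to 13.4 kcal/mol. Then comes a reaction energy in electronic energy between the minima at the two ends of the path at M06-2X/def2-TZVP//B3LYP-D3(BJ)/def2-SVP in the gas phase that comes to 12.5 kcal/mol.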